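`[CH2:4]=[S+:7][O-:6].CCOC(=O)[C:1]#[CH:8]`

Which bonds have to be made and broken here? C4-C8 and O6-C1 have to be made, and you can read both off the drawn reaction: `[CH2:4]=[S+:7][O-:6].CCOC(=O)[C:1]#[CH:8]>>CCOC(=O)[C:1]1=[CH:8][CH2:4][S:7][O:6]1`. The step drawn here, read from left to right, is a 1,3-dipolar cycloaddition of a sulfine (a thiocarbonyl oxide) to an alkyne. What do you have on the left? One molecule is `[CH2:4]=[S+:7][O-:6]`, a chain of three atoms: C4 is a methylene end, double-bonded to S7, and S7 has a formal positive charge and carries O6, which has a formal negative charge. Its partner is `[CH:8]#[C:1]C(=O)OCC`, an alkyne in which C1 carries the ethyl ester group and C8, at the other end of the triple bond, carries one hydrogen. And on the right? You have one neutral molecule, `CCOC(=O)[C:1]1=[CH:8][CH2:4][S:7][O:6]1`, with a ring of five atoms: C1, C8, C4, S7 and O6. What becomes of the old multiple bonds? C4-S7 drops to a single bond, and C8-C1 drops to a double bond; neither pair of atoms comes apart. Where does the ester group end up? It stands on C1, which now also holds O6. C8 keeps its hydrogen, and C4 keeps its two hydrogens, between C8 and S7. The two levels differ in how the energy is computed, not in the structures: the geometries are those of B3LYP-D3(BJ)/def2-SVP; by reaction energy is meant the difference between the separate, relaxed molecules of the two sides; all energies are electronic energies in the gas phase. For this step the calculation gives a reaction energy of -64.2 kcal/mol at B3LYP/def2-SVP and of -69.2 kcal/mol at B3LYP-D3(BJ)/def2-SVP: the reaction energy shifts by -5.0 kcal/mol. Over 679 counted steps of this class, the median shift is -8.7 kcal/mol and eight of ten fall between -10.6 kcal/mol and -6.5 kcal/mol; this step, one of those counted, lies over that span. With a further step of this class in hand, its reaction energy at B3LYP/def2-SVP less 8.7 kcal/mol stands for the one at B3LYP-D3(BJ)/def2-SVP; 2.2 kcal/mol is the margin, as far as that span reaches from the median; the margin tells how well the one level can stand in for the other in this class, not how accurate either is. Applied to this step, the rule turns -64.2 kcal/mol into -72.9 kcal/mol (less 8.7 kcal/mol); the calculation at B3LYP-D3(BJ)/def2-SVP has -69.2 kcal/mol, 3.7 kcal/mol away, outside the margin. Oxidised sulfur needs a larger basis than def2-SVP. For steps of this kind the more reliable ωB97M-V/def2-TZVP puts the reaction energy about 12 kcal/mol higher than B3LYP-D3(BJ)/def2-SVP does, which would make it about -57 kcal/mol for this step.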